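`CC[C:7]#[N+:5][O-:3].FC(F)(F)[C:8]#[CH:4]>>CC[c:7]1[n:5][o:3][c:8](C(F)(F)F)[cH:4]1`

`CC[C:7]#[N+:5][O-:3].COC[C:8]#[CH:4]>>CC[c:7]1[n:5][o:3][c:8](COC)[cH:4]1`

As drawn, from left to right, either reaction is a 1,3-dipolar cycloaddition of a nitrile oxide to an alkyne.

In both reactions the left-hand molecule is the same nitrile oxide: an ethyl group on C7, C7 triply bonded to N5, and N5 bonded to O3, with the positive charge drawn on N5 and the negative charge on O3. The partner in both is a terminal alkyne, C4 triply bonded to C8, with a hydrogen on C4. Two new bonds form, C7-C4 and O3-C8, and they join the ends of the nitrile oxide to the two alkyne carbons. As drawn, no bond breaks: C7-N5, N5-O3 and C4-C8 all stay as bonds within the new ring. The one group that changes stands on C8, directly on an atom that takes a new bond. In the trifluoromethyl member it is a carbon carrying three fluorines. In the methoxymethyl member it is a methylene carbon joined to an ether oxygen, which carries a methyl group. The products are isoxazoles, five-membered rings of O3, N5, C7, C4 and C8. Each has the ethyl group on C7, a hydrogen on C4, and the varied group on C8, next to O3.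

The geometries come from the gas phase for both media; gaps of 1.0 kcal/mol or less are left uncalled; electronic energy and the level B3LYP-D3(BJ)/def2-SVP apply to every barrier here; the zero of both barriers is the separated molecules.

In the gas phase the calculation gives 8.5 kcal/mol for the trifluoromethyl member and 8.7 kcal/mol for the methoxymethyl member: the two lie 0.2 kcal/mol apart, too close to call.

The trifluoromethyl member comes to a barrier of 9.0 kcal/mol in a conductor-like polarizable continuum model of acetonitrile, the methoxymethyl member to one of 10.6 kcal/mol: the two lie 1.6 kcal/mol apart, and the trifluoromethyl member has the lower barrier.

The trifluoromethyl member's barrier moves by +0.5 kcal/mol from the gas phase to the conductor-like model of acetonitrile, the methoxymethyl member's by +1.9 kcal/mol; with its sign, as the methoxymethyl member's barrier less the trifluoromethyl member's, the gap reads +0.2 kcal/mol and then +1.6 kcal/mol: a move of 1.4 kcal/mol.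

Over 244 counted pairs, made of 171 reactions of this class, the median size of a barrier's move is 2.0 kcal/mol, that of a gap's move 0.4 kcal/mol; 0.9 kcal/mol or less is the move of eight gaps in ten; of the 130 pairs with a called gap in the gas phase the order is the same in the conductor-like model of acetonitrile for 107, the other way round for none and too close to call for 23; the class's count takes in this pair too.

For a further pair of this class, the gap in the gas phase stands for the gap in the conductor-like model of acetonitrile, give or take 0.9 kcal/mol in eight cases of ten; a barrier by itself moves by 2.0 kcal/mol in the median, at least twice as far as a gap (0.4 kcal/mol); what is counted is what the change of medium does to a pair's gap, not the error of the continuum model.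

For this pair the gap's move is 1.4 kcal/mol: beyond the 0.9 kcal/mol that covers eight cases of ten; in the gas phase the two are too close to call; in the conductor-like model of acetonitrile the trifluoromethyl member has the lower barrier.

How often such an estimate holds was counted on some computed cases of the class; for further cases it may hold less often.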